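`[CH2:6]=[O+:7][O-:9].COC[C:3](C)=[CH2:1]`

The bonds at stake are C6-C1, O9-C3, C6-O7 and C1-C3, all in this drawing: `[CH2:6]=[O+:7][O-:9].COC[C:3](C)=[CH2:1]>>COC[C@:3]1(C)[O:9][O:7][CH2:6][CH2:1]1`. As drawn, from left to right, this step is a 1,3-dipolar cycloaddition of a carbonyl oxide to an alkene. The carbonyl oxide `[CH2:6]=[O+:7][O-:9]` is a chain of three atoms, C6, O7 and O9. C6 is a methylene carbon with a double bond to O7; O7 carries the formal plus charge, and O9, at the end of the chain, the formal minus charge. The alkene `[CH2:1]=[C:3](C)COC` is also an ether: its double bond joins C1, a methylene end, to C3, and C3 carries a methyl group and a methoxymethyl group. The new bonds are C6-C1 and O9-C3. C6-O7 drops to a single bond, and C1-C3 drops to a single bond. The formal charges on O7 and O9 are gone on the product side. The product `COC[C@@:3]1(C)[CH2:1][CH2:6][O:7][O:9]1` is a cyclic peroxide, a five-membered ring with two neighbouring oxygens. C3 is a stereocentre in the product as drawn. Both levels are run on one set of geometries, from B3LYP-D3(BJ)/def2-SVP; reaction energies are differences between the separate, relaxed molecules of the two sides; the energies are electronic, in the gas phase. This step's reaction energy reads -71.8 kcal/mol at B3LYP-D3(BJ)/def2-SVP and -75.0 kcal/mol at ωB97M-V/def2-TZVP: the reaction energy shifts by -3.2 kcal/mol. Over 241 counted steps of this class, the shift has its median at -4.2 kcal/mol; -5.1 kcal/mol to -3.0 kcal/mol holds eight of ten; among those counted, this step lies inside that span. Given a further step of the class, its reaction energy at B3LYP-D3(BJ)/def2-SVP less 4.2 kcal/mol stands for the one at ωB97M-V/def2-TZVP, give or take 1.2 kcal/mol (how far the span above reaches from its median); such a margin covers the move from one level to the other and says nothing of the error left at the second. This step by the rule: -71.8 kcal/mol less 4.2 kcal/mol comes to -76.0 kcal/mol; the calculation at ωB97M-V/def2-TZVP has -75.0 kcal/mol; the difference, 1.0 kcal/mol, is inside the margin.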